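The forecaster had two drawings to go on, the open chain `C=[C:9]=[C:2](C)[N:4]=[C:3]=O` and the ring `C=[C:9]1[C:3](=O)[N:4]=[C:2]1C`, together with the bonds that change. It had no energy, no geometry and no frequency from any calculation.

What the drawings say is plain enough. In the open chain C2 carries a methyl group, the nitrogen N4 and a double bond to C9, and C9 in turn carries a double bond to a methylene end. N4 is the nitrogen of an isocyanate group whose carbon is C3. In the ring, C3-C9 is a new bond, and the four atoms C9, C2, N4 and C3 make up the ring. C2-C9 drops to a single bond, C2-N4 rises to a double bond, and N4-C3 drops to a single bond. The methylene end stays on C9 and the oxygen stays on C3, each outside the ring. Nothing is broken.

The forecaster reasoned that the barrier would depend on how much the two cumulated units must bend and twist before the new bond can take hold. It thought that the oxygen on C3 should make that carbon open to attack, and that the nitrogen on C2 should lend C9 some push. The forecaster judged these helps to be slight. Against them it expected two costs: a small ring loaded with three double bonds, and the bending of both linear units while the methylene end would have to rotate. From closures of this kind the forecaster inferred its value for the barrier. It expected the ring to be no great improvement in energy on the open chain, so the saddle point should lie midway along the path. The new bond should still be long there, as the forecaster thought usual for carbon-carbon bond formation in closures of this size.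

Now to the calculation, geometry before energy. The path has a single stage, and the saddle point on it has a single imaginary frequency of 737i cm-1. The reacting atoms form a ring of four atoms at that point. The optimised saddle point shows a C3-C9 distance of 2.04 Å at the transition state, against a C3-C9 distance of 1.53 Å at the product end of the path. On that distance, the blind forecast of 2.08 Å for C3-C9 at the transition state came out 0.04 Å too long, which counts as a hit.

How far have the bonds come at that point? One convention is needed here: charges are IAO charges and bond orders are Wiberg bond orders in the IAO basis, at B3LYP-D3(BJ)/def2-SVP. The new bond has a C3-C9 bond order of 0.39 at the transition state, and C3-C9 stands at 38% of its change in bond order. Around the ring the calculation finds a C2-C9 bond order of 1.41, a C2-N4 bond order of 1.27 and an N4-C3 bond order of 1.41. The charges on the two carbons that join can be followed as well. The open chain has C9 with a charge of -0.02 e at the reactant end of the path and C3 with a charge of 0.51 e. The saddle point has C9 with a charge of -0.16 e at the transition state and C3 with a charge of 0.49 e. As for where the saddle point lies on the path, the blind forecast that the transition state would be central does not hold: the saddle point is early.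

That leaves the energies, and here energies are given in electronic energy at M06-2X/def2-TZVP//B3LYP-D3(BJ)/def2-SVP in the gas phase, unless something else is named, and a barrier is counted from the minimum at the reactant end of the path. The ring closure comes with a reaction energy of 4.8 kcal/mol in electronic energy between the minima at the two ends of the path at M06-2X/def2-TZVP//B3LYP-D3(BJ)/def2-SVP in the gas phase. The climb was evaluated with three functionals on one set of geometries. One of them yields a 35.7 kcal/mol barrier in electronic energy above the minimum at the reactant end of the path at B3LYP-D3(BJ)/def2-SVP in the gas phase. Another yields a 33.5 kcal/mol barrier in electronic energy above the minimum at the reactant end of the path at ωB97M-V/def2-TZVP//B3LYP-D3(BJ)/def2-SVP in the gas phase. The third yields a 36.8 kcal/mol barrier in electronic energy above the minimum at the reactant end of the path at M06-2X/def2-TZVP//B3LYP-D3(BJ)/def2-SVP in the gas phase. The blind forecast of 31.0 kcal/mol for the barrier in electronic energy above the minimum at the reactant end of the path at M06-2X/def2-TZVP//B3LYP-D3(BJ)/def2-SVP in the gas phase came out 5.8 kcal/mol too low.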